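How do these two molecules end up as a single ring?

Let us begin at the reactant end and read the structures slowly, because they already say a great deal. The reaction as drawn is `c1ccc([C:1]#[N+:4][S-:7])cc1.CCOC[C:2]#[CH:6]>>CCOC[c:2]1[c:1](-c2ccccc2)[n:4][s:7][cH:6]1`.

The step drawn here, read from left to right, is a 1,3-dipolar cycloaddition of a nitrile sulfide to an alkyne.

Take the left-hand partner first. In `[S-:7][N+:4]#[C:1]c1ccccc1` a phenyl ring carries C1, C1 is joined to N4 by a triple bond, and N4 is joined to S7. The positive formal charge stands on N4 and the negative one on S7. The other partner, `[CH:6]#[C:2]COCC`, has its triple bond between C2 and C6. C6 carries a hydrogen, and C2 carries the chain with the ether oxygen.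

Now look across the arrow. The product `CCOC[c:2]1[cH:6][s:7][n:4][c:1]1-c1ccccc1` contains a five-membered ring. Going round it, you meet C1, C2, C6, S7 and N4. Two bonds form, C1-C2 and S7-C6, and the link between N4 and S7 stays in place. C1-N4 and C2-C6 are both drawn as ring bonds on the right. The phenyl ring remains on C1, the ether chain remains on C2, and the hydrogen remains on C6.

That gives us the atoms to watch, so here are two conventions for the numbers. The level is B3LYP-D3(BJ)/def2-SVP in the gas phase, the energies are given in electronic energy and a barrier is counted from the complex of the two partners, unless something else is named. Bond orders are Wiberg bond orders in the IAO basis.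

Where do the pairs C1-C2 and S7-C6 stand near the opening of the stretch? 3% of the way along the stretch of the path in which the bonds change, the electronic energy at B3LYP-D3(BJ)/def2-SVP in the gas phase lies 11.1 kcal/mol above the complex of the two partners; C1-C2 measures 2.66 Å (bond order 0.06), S7-C6 measures 2.84 Å (0.09).

Where along that stretch does the transition state lie? The transition state is reached at 25% of the stretch of the path in which the bonds change.

How high is it? The calculation puts the climb at a 15.8 kcal/mol barrier at B3LYP-D3(BJ)/def2-SVP in the gas phase, in electronic energy, above the complex of the two partners. Beside it stands an 18.1 kcal/mol barrier at ωB97M-V/def2-TZVP//B3LYP-D3(BJ)/def2-SVP in the gas phase, in electronic energy, above the complex of the two partners.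

How much of their change in bond order have C1-C2 and S7-C6 made at that saddle point? The two forming bonds have made 20% of their change in bond order at the transition state, on average: by that measure (under 40% early, over 60% late) it is early; where it lies on the way, in per cent of the stretch, is another measure.

The path has a single stage.

Now go past the barrier and return to the same atoms, C1 with C2 and S7 with C6. What do those two pairs look like near the close of the stretch? 97% of the way along the stretch of the path in which the bonds change, the electronic energy at B3LYP-D3(BJ)/def2-SVP in the gas phase lies 58.4 kcal/mol below the complex of the two partners; C1-C2 measures 1.48 Å (bond order 1.15), S7-C6 measures 1.89 Å (1.11).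

From the point at 97% of that stretch the energy has 11.9 kcal/mol yet to fall to the minimum at the product end of the path. For the step as a whole, the calculation gives a -70.3 kcal/mol reaction energy at B3LYP-D3(BJ)/def2-SVP in the gas phase, in electronic energy, between the minima at the two ends of the path.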